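Drawn as `C/[CH:5]=[CH:7]\[CH:3]=[CH2:9].CCC[CH:8]=[O:2]>>CCC[C@@H:8]1[CH2:9][CH:3]=[CH:7][C@H:5](C)[O:2]1`, the step has a methyl group on C5, while C9 is a methylene end with no substituent. On the other partner, C8 carries a propyl group and a hydrogen, and O2 bears no substituent and is double-bonded to C8. Two bonds form, C9-C8 and C5-O2, while C8-O2, C9-C3 and C7-C5 each drop to a single bond and C3-C7 rises to a double bond. The product is a six-membered ring that contains O2.

The step drawn here, read from left to right, is a hetero-Diels-Alder reaction of a diene with a heterodienophile.

From these structures the forecaster reasoned that a carbonyl group should be a poor partner for an alkylated diene in the absence of a Lewis acid. The forecaster thought that the cis methyl group would make the reactive conformation of the diene costly to reach, and that the transition state would inherit part of that cost. The forecaster judged that both features would push the barrier up. The forecaster reasoned that a new carbon-oxygen single bond in place of the carbonyl double bond would be a weaker exchange than in the all-carbon case. It expected a downhill reaction, with the product shedding part of the cost of the cis methyl group.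

The transition state in question is the exo one, and its reacting atoms form a ring of six atoms. Here the level is ωB97M-V/def2-TZVP//B3LYP-D3(BJ)/def2-SVP in the gas phase, energies are told in electronic energy and a barrier is measured from the separated molecules, save where something else is named. The calculation yields a barrier of 31.2 kcal/mol in electronic energy above the separated molecules at ωB97M-V/def2-TZVP//B3LYP-D3(BJ)/def2-SVP in the gas phase. On the height of the step, the blind forecast of 27.0 kcal/mol for the barrier in electronic energy above the separated molecules at ωB97M-V/def2-TZVP//B3LYP-D3(BJ)/def2-SVP in the gas phase came out 4.2 kcal/mol too low.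

That figure is the bare electronic one, and other kinds of energy can be quoted for the same saddle point. Zero-point energy comes first, as a barrier of 33.5 kcal/mol in electronic energy with zero-point energy above the separated molecules at ωB97M-V/def2-TZVP//B3LYP-D3(BJ)/def2-SVP in the gas phase. Enthalpy comes next, as a barrier of 32.4 kcal/mol in enthalpy above the separated molecules at ωB97M-V/def2-TZVP//B3LYP-D3(BJ)/def2-SVP in the gas phase. The free energy of activation is the free energy of the saddle point minus that of the separated molecules in their chosen standard state, with the vibrational, rotational and translational contributions included. The harmonic treatment gives a barrier of 46.8 kcal/mol in free energy (harmonic, 1 atm) above the separated molecules at ωB97M-V/def2-TZVP//B3LYP-D3(BJ)/def2-SVP in the gas phase. Handled after Grimme, the low modes give a barrier of 47.5 kcal/mol in free energy (low modes after Grimme, 1 atm) above the separated molecules at ωB97M-V/def2-TZVP//B3LYP-D3(BJ)/def2-SVP in the gas phase. Changing the standard state leads to a barrier of 44.9 kcal/mol in free energy (harmonic, 1 M) above the separated molecules at ωB97M-V/def2-TZVP//B3LYP-D3(BJ)/def2-SVP in the gas phase. The treatment after Grimme in that standard state comes to a barrier of 45.6 kcal/mol in free energy (low modes after Grimme, 1 M) above the separated molecules at ωB97M-V/def2-TZVP//B3LYP-D3(BJ)/def2-SVP in the gas phase.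

The geometries now stay as they are and the level of theory changes. The barrier in electronic energy above the separated molecules in the gas phase, always with the saddle point and the minima on both sides as optimised at B3LYP-D3(BJ)/def2-SVP, comes to 25.2 kcal/mol at B3LYP-D3(BJ)/def2-SVP, 29.0 kcal/mol at B3LYP-D3(BJ)/def2-TZVP, 31.3 kcal/mol at M06-2X/def2-TZVP, 32.6 kcal/mol at ωB97X-D/def2-TZVP and 31.2 kcal/mol at ωB97M-V/def2-TZVP. Set against the geometry's own level, from B3LYP-D3(BJ)/def2-SVP to B3LYP-D3(BJ)/def2-TZVP//B3LYP-D3(BJ)/def2-SVP the barrier, counted from the separated molecules, rises by 3.8 kcal/mol; both barriers are in electronic energy in the gas phase. On the same footing, from B3LYP-D3(BJ)/def2-SVP to M06-2X/def2-TZVP//B3LYP-D3(BJ)/def2-SVP the barrier, counted from the separated molecules, rises by 6.1 kcal/mol; both barriers are in electronic energy in the gas phase. Likewise, from B3LYP-D3(BJ)/def2-SVP to ωB97X-D/def2-TZVP//B3LYP-D3(BJ)/def2-SVP the barrier, counted from the separated molecules, rises by 7.4 kcal/mol; both barriers are in electronic energy in the gas phase.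

The step leads to the ring `CCC[C@@H]1CC=C[C@H](C)O1`. The path ends in a -26.6 kcal/mol reaction energy in electronic energy between the minima at the two ends of the path at ωB97M-V/def2-TZVP//B3LYP-D3(BJ)/def2-SVP in the gas phase. The geometry's level gives a -24.2 kcal/mol reaction energy in electronic energy between the minima at the two ends of the path at B3LYP-D3(BJ)/def2-SVP in the gas phase. The separate molecules yield a -29.3 kcal/mol reaction energy in electronic energy between the separate, relaxed molecules of the two sides at ωB97M-V/def2-TZVP//B3LYP-D3(BJ)/def2-SVP in the gas phase. The blind forecast of -22.0 kcal/mol for the reaction energy in electronic energy between the separate, relaxed molecules of the two sides at ωB97M-V/def2-TZVP//B3LYP-D3(BJ)/def2-SVP in the gas phase came out 7.3 kcal/mol too high.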